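The reactant in `O=[c:8]1[o:3][c:4](-c2ccccc2)[n:1][n:6]1-c1ccncc1>>O=[C:8]=[O:3].c1ccc([C:4]#[N+:1][N-:6]c2ccncc2)cc1` carries a phenyl group on C4, an exocyclic carbonyl oxygen on C8, and on N6 a pyridyl group, a six-membered ring with one nitrogen, bound through the carbon para to that nitrogen. O3 and N1 bear no substituent. The reactant's heterocycle has five ring atoms: two carbons, two nitrogens and one oxygen. C8 is the carbon of a cyclic carbonyl group, bonded to O3 and N6 besides its exocyclic oxygen; C4 is bonded to O3 and N1 besides the phenyl group; N1 and N6 are bonded to each other. The reactant is a neutral molecule with no formal charges. Two ring bonds break in the same step: C4-O3 breaks and N6-C8 breaks, which cuts the ring into two molecules. One of them is carbon dioxide, made up of C8, its carbonyl oxygen and O3, in which C8-O3 rises to a double bond. In the other, C4-N1 rises to a triple bond; N1 now bears a formal positive charge, and N6, left with two bonds, a formal negative charge. As drawn, this reaction is a loss of carbon dioxide from a 1,3,4-oxadiazol-2(3H)-one to a nitrile imine; a card (the numbers of one class's reactions, counted together) of that class is counted over 33 such reactions that we have computed ourselves; without exception they start from a 1,3,4-oxadiazol-2(3H)-one with a methyl, phenyl or pentafluorophenyl group at position 5 and a carbon-bound group on the nitrogen at position 3. The setting: electronic energy, ωB97M-V/def2-TZVP//B3LYP-D3(BJ)/def2-SVP, the gas phase; a barrier is measured from the minimum at the reactant end of the path. Half of the card's barriers lie under 59.2 kcal/mol, half over it; the middle eight tenths reach from 57.3 kcal/mol to 60.1 kcal/mol. As an estimate for a member left out, the median of the others has a mean absolute error of 0.9 kcal/mol; for 88% of the members it lies within two kcal/mol. Estimated from the other members alone, this reaction's barrier is 59.1 kcal/mol. Computed, this reaction's barrier comes to 59.2 kcal/mol. This barrier lies inside the span in which eight of ten of the card's barriers lie. At 0.1 kcal/mol too low, the estimate's miss is smaller than the card's mean error of 0.9 kcal/mol. At the saddle point, eight of ten of the card's reactions show C4-O3 at 2.27 Å to 2.46 Å; estimate 2.30 Å, calculation 2.29 Å; eight of ten of the card's reactions show N6-C8 at 1.66 Å to 1.78 Å; estimate 1.76 Å, calculation 1.78 Å.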